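The bonds to make and break, named by their atom labels, can be read straight off the drawn reaction: `c1ccc([CH:1]=[N+:4]=[N-:3])cc1.C1[CH:5]=[CH:7]1>>c1ccc([C@@H:1]2[N:4]=[N:3][C@H:7]3C[C@@H:5]23)cc1`. The step drawn here, read from left to right, is a 1,3-dipolar cycloaddition of a diazo compound to an alkene. The left-hand partner is phenyldiazomethane, `[N-:3]=[N+:4]=[CH:1]c1ccccc1`. Its C1 carries a phenyl ring and one hydrogen and is doubly bonded to N4. N4 carries a formal positive charge and is doubly bonded to the end nitrogen, N3, which carries a formal negative charge. The other partner is cyclopropene, `[CH:7]1=[CH:5]C1`, a three-membered carbon ring. Its double bond joins C5 and C7, each with one hydrogen, and the third ring atom is a methylene carbon bonded to both. As drawn, that methylene carbon takes no part in the bond changes.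

Two new bonds are needed. C1-C5 forms between the diazo carbon and one alkene carbon. N3-C7 forms between the end nitrogen and the other alkene carbon. C1-N4 drops to a single bond, and C5-C7 drops to a single bond as well. N3 and N4 are drawn with a double bond between them on both sides of the arrow, and the formal charges are gone on the right-hand side.

The product, `c1ccc([C@@H:1]2[N:4]=[N:3][C@H:7]3C[C@H:5]32)cc1`, has a new five-membered ring of C1, N4, N3, C7 and C5, which shares C5 and C7 with the three-membered ring. C1 now bears the phenyl ring, its hydrogen, N4 and C5. C7 now bears N3, and C5 now bears C1. The structure is drawn with a defined configuration at C1, C5 and C7.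

Barriers from the separated molecules, in electronic energy, in the gas phase, on geometries optimised at B3LYP-D3(BJ)/def2-SVP. Between M06-2X/def2-TZVP and ωB97M-V/def2-TZVP this step's barrier moves by -1.4 kcal/mol: from 10.8 kcal/mol to 9.4 kcal/mol. That move has a median of -1.5 kcal/mol in its class (633 steps computed alike) and runs from -2.0 kcal/mol to -0.9 kcal/mol in eight of ten: this step lies inside that span. For a next step of this class computed alike: add the class's median to the barrier at M06-2X/def2-TZVP and allow for 0.6 kcal/mol: so near the sum came to the barrier at ωB97M-V/def2-TZVP in eight of ten or more of these steps. For this step too the sum came within the allowance: 9.3 kcal/mol, 0.1 kcal/mol from its barrier at ωB97M-V/def2-TZVP.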